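`[c:4]1(c(=O)n(n(c1C)C)-c1ccccc1)[NH:5][C:3](=[O:6])[C:2]1=[C:7](N(C(S1)=C(C#N)C#N)c1ccccc1)N`

The part that moves here is the amide link C3-N5, which joins the carbonyl C3-O6 to a nitrogen carrying H5 and the pyrazolone carbon C4. Here is the whole molecule: `[c:4]1(c(=O)n(n(c1C)C)-c1ccccc1)[NH:5][C:3](=[O:6])[C:2]1=[C:7](N(C(S1)=C(C#N)C#N)c1ccccc1)N`

No bond forms or breaks: this is a rotation about the bond from carbon to nitrogen in an N-aryl amide. On the carbonyl side, C3 is held by C2, a member of the sulfur-bearing ring, and C7 beside it bears an amino group. The pyrazolone ring hangs off N5 through C4, and its ring oxygen sits on the carbon beside C4. Both energies and geometries were taken from OrbMol v2 (a neural network potential).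

The forecaster, with only the drawing and the motion in hand, read the starting form as the unusual cis amide, with the bulky pyrazolone ring pushed toward C2 and the crowded sulfur-bearing ring, and the finishing form as the ordinary trans one, with the small H5 facing C2 and the ring sulfur. It took the amino group on C7 to hold O6 through a hydrogen bond in both forms, leaving the acyl side fixed while the nitrogen side turned. With strain easing and H5 able to lean toward the pyrazolone oxygen, it placed the end below the start. It traced the barrier to the loss of donation from the nitrogen lone pair into C3, and judged that donation already weakened, with the electron-rich amino side feeding the carbonyl and the pyrazolone ring drawing on the lone pair. Setting out from the less stable form, it pitched the climb somewhat under that of an ordinary secondary amide. At the top it pictured a pyramidal nitrogen and a stretched C3-N5 bond with its double-bond character gone.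

Now the calculation. At the outset H5 stands on the side of O6, and at the finish C4 does. The measure is gas-phase electronic energy, from the starting form, unless noted. The path crosses a saddle point 16.0 kcal/mol above the start in electronic energy. The path began from a single starting conformer. On the barrier in electronic energy the forecaster offered 15.0 kcal/mol, which is 1.0 kcal/mol too low. The end lies 2.9 kcal/mol above the start in electronic energy. On end minus start in electronic energy the forecaster gave -4.0 kcal/mol, which is 6.9 kcal/mol too low. The same path carries 15.7 kcal/mol as the free energy of activation at 298 K (low modes after Grimme) and a barrier of 13.1 kcal/mol in electronic energy for the way back. In free energy at 298 K, the end minus the start is 2.1 kcal/mol.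

Turn next to the shape along the way. At the top C3-N5 is 1.45 Å; it is 1.38 Å at the outset and 1.37 Å at the finish. For the axis at the transition state the forecast came to 1.44 Å, 0.01 Å too short. At the outset the sum of the three bond angles at N5 is 351°, at the top about 335°, at the finish 354°.

Follow the two groups on the nitrogen through the turn. At the top both groups on N5 lean toward O6, one on each face of the carbonyl plane. The torsion O6-C3-N5-H5 reads 61° at the top, against about -10° at the outset and about -160° at the finish. At the top the torsion angle O6-C3-N5-C4 comes to -63°; it is about -155° at the outset and about -10° at the finish. The pyrazolone ring joins in as well: a turn about C4-N5 comes with the motion.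

The acyl side has its own story. C3-C2 is 1.46 Å at the outset, 1.42 Å at the top and 1.45 Å at the finish. At the top C3-O6 reads 1.22 Å; it is 1.23 Å at the outset and 1.23 Å at the finish. The tilt about C3-C2, counted from flat, goes from about 10° at the outset to about 10° at the top and to about 5° at the finish.

A word on the origin of these figures. The potential stands in for ωB97M-V/def2-TZVPD. One last line for the colleague who plans to reuse this path. Only one of the two paths over the top was calculated.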